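The drawn structures put one substituent on each molecule. In the diene `CS(=O)(=O)[C:7]([CH:9]=[CH2:2])=[CH2:6]` the methylsulfonyl group sits on C7, an inner carbon of the diene. C7 is also bonded to the methylene end C6, and its neighbour C9 is bonded to the other methylene end, C2. The second molecule, `O=[N+]([O-])[CH:3]=[CH2:1]`, has its nitro group on C3, and C1 is a methylene end.

Two carbon-carbon bonds must form, and the two ends of the diene can meet C3 and C1 in two ways. On the para paths, C2-C3 and C6-C1 form, and the six-membered ring of `CS(=O)(=O)C1=CC[C@H]([N+](=O)[O-])CC1` closes: `CS(=O)(=O)[C:7]([CH:9]=[CH2:2])=[CH2:6].O=[N+]([O-])[CH:3]=[CH2:1]>>CS(=O)(=O)[C:7]1=[CH:9][CH2:2][C@H:3]([N+](=O)[O-])[CH2:1][CH2:6]1`. On the meta paths, C2-C1 and C6-C3 form, and the six-membered ring of `CS(=O)(=O)C1=CCC[C@@H]([N+](=O)[O-])C1` closes: `CS(=O)(=O)[C:7]([CH:9]=[CH2:2])=[CH2:6].O=[N+]([O-])[CH:3]=[CH2:1]>>CS(=O)(=O)[C:7]1=[CH:9][CH2:2][CH2:1][C@@H:3]([N+](=O)[O-])[CH2:6]1`. In the same step, C9-C7 rises to a double bond, while C2-C9, C7-C6 and C3-C1 each drop to a single bond. Each of the two orientations comes as an endo path and an exo path, which gives four paths from the same two molecules. At each transition state the reacting atoms form a ring of six atoms.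

Three questions stand open. How far have the new bonds come at each transition state? Which of the two has come further? How high is each barrier from the shared start?

Bond orders are Wiberg bond orders in the IAO basis and charges are IAO charges, at B3LYP-D3(BJ)/def2-SVP. In the optimised structures, the endo pair has 2.48 Å for C2-C3 and 2.10 Å for C6-C1 at the transition state of the endo para path, and 2.11 Å for C2-C1 and 2.48 Å for C6-C3 at the transition state of the endo meta path. The exo pair has 2.46 Å for C2-C3 and 2.11 Å for C6-C1 at the transition state of the exo para path, and 2.20 Å for C2-C1 and 2.36 Å for C6-C3 at the transition state of the exo meta path.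

How high do these four structures lie? Barriers are counted from the separated molecules; unless something else is named they are given in electronic energy, in the gas phase, at ωB97M-V/def2-TZVP//B3LYP-D3(BJ)/def2-SVP. In rising order of the barrier in electronic energy above the separated molecules at ωB97M-V/def2-TZVP//B3LYP-D3(BJ)/def2-SVP in the gas phase: the exo meta path, 13.0 kcal/mol, and the exo para path, 13.0 kcal/mol, and the endo meta path, 13.3 kcal/mol, and the endo para path, 13.7 kcal/mol, about the same. For the two exo paths, the barrier in electronic energy above the separated molecules at ωB97M-V/def2-TZVP//B3LYP-D3(BJ)/def2-SVP in the gas phase of the exo meta path and that of the exo para path lie 0.0 kcal/mol apart, which counts as about the same. The exo para path and the exo meta path lie too close to name a winner. Within the para pair, the barrier in electronic energy above the separated molecules at ωB97M-V/def2-TZVP//B3LYP-D3(BJ)/def2-SVP in the gas phase of the endo para path and that of the exo para path lie 0.7 kcal/mol apart, which counts as about the same.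

What can be said of the structures themselves? The transition state is early in all four paths. Among the para pair, C6-C1 is further along than C2-C3 at the transition state of the endo para path, and at the transition state of the exo para path, C2-C3 is less advanced than C6-C1. Among the meta pair, C2-C1 is further along than C6-C3 at the transition state of the endo meta path. In its exo counterpart, C2-C1 at the transition state of the exo meta path, 2.20 Å, is shorter than C6-C3, 2.36 Å.

What charge does the nitro-bearing carbon carry in each structure? The para pair has a charge of -0.11 e on C3 at the transition state of the endo para path, and a charge of -0.10 e on C3 at the transition state of the exo para path. The meta pair has a charge of -0.12 e on C3 at the transition state of the endo meta path, and a charge of -0.11 e on C3 at the transition state of the exo meta path.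

What do the closed rings come to, measured from the two starting molecules? Para ring closure comes to a reaction energy of -54.4 kcal/mol in electronic energy between the separate, relaxed molecules of the two sides at ωB97M-V/def2-TZVP//B3LYP-D3(BJ)/def2-SVP in the gas phase on the endo para path. Its counterpart comes to a reaction energy of -54.3 kcal/mol in electronic energy between the separate, relaxed molecules of the two sides at ωB97M-V/def2-TZVP//B3LYP-D3(BJ)/def2-SVP in the gas phase on the exo para path. Meta ring closure comes to a reaction energy of -55.4 kcal/mol in electronic energy between the separate, relaxed molecules of the two sides at ωB97M-V/def2-TZVP//B3LYP-D3(BJ)/def2-SVP in the gas phase on the endo meta path. Its counterpart comes to a reaction energy of -55.4 kcal/mol in electronic energy between the separate, relaxed molecules of the two sides at ωB97M-V/def2-TZVP//B3LYP-D3(BJ)/def2-SVP in the gas phase on the exo meta path.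

The geometries carry a second set of barriers, and the reader can set them beside the first. The geometry calculation gives a barrier on the endo para path of 6.5 kcal/mol in electronic energy above the separated molecules at B3LYP-D3(BJ)/def2-SVP in the gas phase. Alongside it stands a barrier on the endo meta path of 5.0 kcal/mol in electronic energy above the separated molecules at B3LYP-D3(BJ)/def2-SVP in the gas phase. Next comes a barrier on the exo para path of 5.9 kcal/mol in electronic energy above the separated molecules at B3LYP-D3(BJ)/def2-SVP in the gas phase. Then comes a barrier on the exo meta path of 6.5 kcal/mol in electronic energy above the separated molecules at B3LYP-D3(BJ)/def2-SVP in the gas phase.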